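`O=[C:1]1[C@H:11]2[CH:2]=[C:6](F)[C@@H:5]([O:7]1)[C:4](c1cccs1)=[CH:10]2>>O=[C:1]=[O:7].F[c:6]1[cH:2][cH:11][cH:10][c:4](-c2cccs2)[cH:5]1`

`O=[C:1]1[C@H:11]2[CH:2]=[C:6](F)[C@@H:5]([O:7]1)[CH:4]=[CH:10]2>>O=[C:1]=[O:7].F[c:6]1[cH:2][cH:11][cH:10][cH:4][cH:5]1`

Read from left to right, both reactions drawn here are of one class: each is a retro-Diels-Alder loss of carbon dioxide from the bicyclic adduct of a 2-pyrone and an alkyne.

The 2-thienyl member and the hydrogen member share one skeleton: a six-membered carbocycle of C11, C2, C6, C5, C4 and C10, whose bridgehead atoms C11 and C5 are spanned by a lactone bridge of C1 and O7. C1 carries the carbonyl oxygen and is bonded to C11, while O7 is bonded to C5. The carbocycle has two drawn double bonds, C2-C6 and C10-C4, and fluorine stands on C6 in both members. The reacting bonds are also the same in both: C11-C1 and C5-O7 break, and the drawing has no bond that forms between atoms that were unbonded. O7-C1 rises to a double bond. The one group that differs stands on C4, where the 2-thienyl member carries a thiophene ring, bonded through the ring carbon next to sulfur, and the hydrogen member carries a hydrogen atom. C4 lies on neither breaking bond; it is the direct neighbour of C5, the bridgehead that parts from O7. The lactone bridge leaves as carbon dioxide in both members, and the carbocycle remains as a benzene ring. The hydrogen member gives fluorobenzene. The 2-thienyl member gives a fluorobenzene with the thiophene ring on C4, and C5 lies between the carbons that bear fluorine and thiophene.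

A barrier means, for both members, the height above the reactant at its lowest located minimum; at 1.0 kcal/mol or less a gap counts as too close to call; each structure is the one optimised at B3LYP-D3(BJ)/def2-SVP, whatever the level of its energy; the numbers compared are electronic energies in the gas phase. For the 2-thienyl member the barrier at B3LYP-D3(BJ)/def2-SVP is 16.9 kcal/mol, for the hydrogen member it is 15.0 kcal/mol: the two lie 1.9 kcal/mol apart, and the hydrogen member has the lower barrier. At B3LYP-D3(BJ)/def2-TZVP the barrier is 14.8 kcal/mol for the 2-thienyl member and 13.1 kcal/mol for the hydrogen member; between the two lies a gap of 1.7 kcal/mol, the hydrogen member being the lower. Set against B3LYP-D3(BJ)/def2-SVP, B3LYP-D3(BJ)/def2-TZVP moves the 2-thienyl member's barrier by -2.1 kcal/mol and the hydrogen member's by -1.9 kcal/mol; the gap, the hydrogen member's barrier less the 2-thienyl member's, goes from -1.9 kcal/mol to -1.7 kcal/mol: a move of 0.2 kcal/mol. Taking the counted pairs of the class together, 329 pairs of 247 reactions, a single barrier moves by a median of 1.6 kcal/mol, the gap of a pair by a median of 0.2 kcal/mol, signs left aside; eight of ten gaps stay within 0.3 kcal/mol; taken over the 129 pairs whose gap is called at B3LYP-D3(BJ)/def2-SVP: the same order at B3LYP-D3(BJ)/def2-TZVP in 111, the other order in none, too close to call in 18; the class's count takes in this pair too. Where a further pair of the class comes in, the gap at B3LYP-D3(BJ)/def2-TZVP is estimated as the gap at B3LYP-D3(BJ)/def2-SVP, plus or minus 0.3 kcal/mol in eight cases of ten; against a gap's 0.2 kcal/mol, a barrier's own median move is 1.6 kcal/mol: twice as much or more; how true either level is lies outside these numbers. This pair's own move of the gap, 0.2 kcal/mol, lies within the 0.3 kcal/mol that covers eight cases of ten; and the order stands: the lower barrier is the hydrogen member's at B3LYP-D3(BJ)/def2-SVP and at B3LYP-D3(BJ)/def2-TZVP.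

How often such an estimate holds was counted on some computed cases of the class; for further cases it may hold less often.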